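`C[C:3]1=[CH:5][C:9](=O)[C@:2]1(C)C1CC1`

The bonds that have to be made and broken lie among the labelled carbon atoms C2, C3, C5 and C9, namely C9-C2, C9-C5, C3-C2 and C5-C3, in `C[C:3]1=[CH:5][C:9](=O)[C@:2]1(C)C1CC1>>C/[C:3]([CH:5]=[C:9]=O)=[C:2](\C)C1CC1`. As drawn, from left to right, this step is an electrocyclic ring opening of a cyclobutenone to a vinylketene.

The reactant `C[C:3]1=[CH:5][C:9](=O)[C@:2]1(C)C1CC1` has a four-membered carbocycle whose ring atoms run C3, C5, C9, C2 and back to C3. C3 carries a methyl group and is doubly bonded to C5, which bears a single hydrogen. C9 is the carbonyl carbon of the ring, and its oxygen is the one atom it holds outside the ring. C2 is the saturated ring carbon between C9 and C3. It holds a methyl group and a cyclopropyl group, and with four different substituents it is a stereocentre, drawn with a defined configuration. C9-C2 breaks, and this opens the ring. C9-C5 rises to a double bond, C3-C2 rises to a double bond, and C5-C3 drops to a single bond. The atoms of these three pairs are bonded to each other in the reactant as well, and no atom acquires a new neighbour. The product `C/[C:3]([CH:5]=[C:9]=O)=[C:2](\C)C1CC1` is an open chain. Its new features are the cumulated pair of double bonds at C9, one to C5 and one to oxygen, and the double bond C3-C2, drawn with the methyl groups of C3 and C2 on the same side. C2 is a stereocentre no longer. The cyclopropyl group stays on C2 with its three-membered ring intact.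

Both barriers count from the reactant at its lowest located minimum, at B3LYP-D3(BJ)/def2-SVP in the gas phase, with geometries and harmonic frequencies of that level; in this class one molecule passes through the saddle point. Added here is the change in zero-point energy, the energy that a molecule's vibrations keep even at absolute zero. In electronic energy 29.4 kcal/mol, with zero-point energy 27.4 kcal/mol: this reaction's correction comes to -2.0 kcal/mol. 606 reactions counted for the class: a median correction of -1.7 kcal/mol, four in five between -1.9 kcal/mol and -1.5 kcal/mol. Among these reactions a correction of -1.7 kcal/mol brought the electronic barrier to the one with zero-point energy, within a margin of 0.2 kcal/mol, in at least four cases in five. What the median correction gives here, 27.7 kcal/mol, misses the computed 27.4 kcal/mol by 0.3 kcal/mol: outside the margin.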